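In `CCC[C:5](/[CH:1]=[CH:2]\[CH:6]=[CH2:9])=[C:8]=O>>CCC[C:5]1=[CH:1][CH:2]=[CH:6][CH2:9][C:8]1=O` a propyl chain sits on C5, and C5 is the substituted carbon of a ketene: it is double-bonded to C8, and C8 carries the oxygen. The third group on C5 is an open four-carbon arm, C1, C2, C6 and C9, with one double bond between C1 and C2 and another between C6 and C9. C1, C2 and C6 each carry one hydrogen, and C9 is a methylene end. The double bond between C1 and C2 is drawn cis, so C5 and C6 stand on the same side of it.

Now count along the chain from C8: C5, C1, C2, C6, C9. With C8 itself that makes six carbons, so a bond between C9 and C8 closes a six-membered ring. The product `CCC[C:5]1=[CH:1][CH:2]=[CH:6][CH2:9][C:8]1=O` shows that ring. C8-C9 forms, and it is the one new bond of the step; nothing breaks. The rest is a shift of double bonds along the chain. C5-C1 rises to a double bond and C2-C6 rises to a double bond. C8-C5 drops to a single bond, C1-C2 drops to a single bond and C6-C9 drops to a single bond. The oxygen stays on C8, so the ketene has become a ring ketone. C9 keeps its two hydrogens and now stands in the ring between C6 and C8. The propyl chain stays on C5, right next to the ketone. Reactant and product are isomers.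

If I wanted this ring from this open-chain ketene, what I need to know is how high the pass between them is.

No structure was relaxed in a solvent: each number there rests on single points at the gas-phase geometries and is set against the gas phase; energies are electronic, at B3LYP-D3(BJ)/def2-SVP, the barrier counted from the minimum at the reactant end of the path; 0.5 kcal/mol or less counts as about the same. The calculation finds a barrier of 5.7 kcal/mol in the gas phase. In the conductor-like model acetonitrile lowers the barrier by 0.3 kcal/mol and toluene lowers it by 0.1 kcal/mol: both count as about the same as in the gas phase. In SMD acetonitrile lowers the barrier by 0.5 kcal/mol and toluene lowers it by 0.4 kcal/mol: both count as about the same as in the gas phase. For each solvent the two continuum models, the conductor-like one and SMD, give barriers within 0.5 kcal/mol of each other. By charge is meant the IAO charge. The labelled atoms are the carbons C1, C2, C5, C6, C8 and C9 as drawn, and the bonds that change at them are the new bond C8-C9 and the chain bonds C5-C1, C2-C6, C8-C5, C1-C2 and C6-C9. At the transition state the labelled atoms bear about as much charge, signs aside, as at the reactant end of the path. Of every 100 steps computed alike whose labelled atoms bear about as much charge, signs aside, at the transition state, acetonitrile in the conductor-like model lowers the barrier in 51, leaves it about the same in 33 and raises it in 16: this step is one of the 33 with about the same barrier; in SMD acetonitrile leaves this step's barrier about the same.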